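In `C=N[C:3](N)([C-:5]=[NH2+:7])[C:8](=C)C>>C=N/[C:3](N)=[C:5](/[C:8](=C)C)[NH2:7]`, the bond to be made is C5-C8 and the bond to be broken is C3-C8. Sorted by what happens to the bonds, this step stands with steps that start from one molecule, from a public data set, recomputed alike, in which likewise a carbon-carbon bond forms, a carbon-carbon bond breaks, a carbon-carbon single bond becomes a double bond and a carbon-nitrogen double bond becomes a single bond. In the steps of one class the same bonds change and the same ones share an atom; the members have at most 10 non-hydrogen atoms. The reactant is a neutral open-chain molecule with two formal charges on neighbouring atoms: C5 carries the negative charge and N7, which bears two hydrogens, carries the positive one, and a double bond joins them. C5 has no hydrogen and only two neighbours, C3 and N7. C3 is a saturated carbon with four substituents: an amino group, a nitrogen double-bonded to a methylene carbon, C5 and C8. C8 is the inner alkene carbon of an isopropenyl group and carries a methyl group and a methylene end. In the step this group passes, through C8, from C3 to the neighbouring C5. At the saddle point C3, C5 and C8 form a three-membered ring, and N7 lies outside it. C5-N7 drops to a single bond and C5-C3 rises to a double bond. The product has no formal charges. Its new double bond joins C3, which bears the amino group and the imine nitrogen, to C5, which now bears the isopropenyl group and N7 as an amino group. Geometries from B3LYP-D3(BJ)/def2-SVP; on them electronic energies in the gas phase, barriers from the minimum at the reactant end of the path. This step's barrier reads 29.1 kcal/mol at M06-2X/def2-TZVP and 31.3 kcal/mol at ωB97M-V/def2-TZVP, a move by +2.2 kcal/mol. Eight of ten of the 137 steps of its class computed alike show a move between +1.2 kcal/mol and +2.8 kcal/mol, with a median of +2.1 kcal/mol: this step lies inside that span. For a next step of this class computed alike, add the class's median to its barrier at M06-2X/def2-TZVP and allow 0.9 kcal/mol either way for the barrier at ωB97M-V/def2-TZVP: in the class itself that held for eight of ten or more of the steps. If nothing is added, this step's barrier at M06-2X/def2-TZVP is 2.2 kcal/mol off the one at ωB97M-V/def2-TZVP; once the median is added the distance is 0.1 kcal/mol (the sum: 31.2 kcal/mol): within the allowance. This step is itself among the 137 steps counted.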